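`COc1cccc(-c2cc[c:3](-[c:1]3[n:6][o:5][c:4](=O)[o:9]3)o2)c1`

C1 carries a furan ring through C3, a furan carbon next to the ring oxygen, and C1 is flanked in its own ring by N6 and O9. N6 is bonded to O5, and C4 lies between O5 and O9 and bears a carbonyl oxygen. The furan ring carries a methoxyphenyl group on its other carbon next to the ring oxygen. As drawn, the step is `COc1cccc(-c2cc[c:3](-[c:1]3[n:6][o:5][c:4](=O)[o:9]3)o2)c1>>COc1cccc(-c2cc[c:3]([N:6]=[C:1]=[O:9])o2)c1.O=[C:4]=[O:5]`. As drawn, from left to right, this step is a loss of carbon dioxide from a dioxazolone to an isocyanate (the Lossen type). C3-N6 forms, C3-C1 breaks, N6-O5 breaks and C4-O9 breaks; C1-O9 rises to a double bond in the isocyanate, and O5-C4 rises to a double bond in carbon dioxide.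

The forecaster reasoned that the weak nitrogen-oxygen bond would trigger the step. It reasoned that the electron-rich furyl group should migrate readily to a nitrogen losing its bond to oxygen, and that this donation should bring the barrier down. The forecaster reasoned that the reaction should release energy because two stable products with cumulated multiple bonds would replace a heterocycle held by a weak nitrogen-oxygen bond.

Unless something else is named, an energy here is an electronic energy at ωB97M-V/def2-TZVP on geometries from B3LYP-D3(BJ)/def2-SVP in the gas phase and a barrier is counted from the reactant at its lowest located minimum. The calculation finds a barrier that comes to 44.0 kcal/mol above the reactant at its lowest located minimum, in electronic energy at ωB97M-V/def2-TZVP//B3LYP-D3(BJ)/def2-SVP in the gas phase. For the height of the saddle point, the blind forecast of 29.0 kcal/mol for the barrier in electronic energy above the reactant at its lowest located minimum at ωB97M-V/def2-TZVP//B3LYP-D3(BJ)/def2-SVP in the gas phase came out 15.0 kcal/mol too low. Zero-point vibration enters with a barrier that comes to 41.1 kcal/mol above the reactant at its lowest located minimum, in electronic energy with zero-point energy at ωB97M-V/def2-TZVP//B3LYP-D3(BJ)/def2-SVP in the gas phase. The enthalpy entry is a barrier that comes to 41.7 kcal/mol above the reactant at its lowest located minimum, in enthalpy at ωB97M-V/def2-TZVP//B3LYP-D3(BJ)/def2-SVP in the gas phase. The free energy entry is a barrier that comes to 40.1 kcal/mol above the reactant at its lowest located minimum, in free energy (harmonic, 1 atm) at ωB97M-V/def2-TZVP//B3LYP-D3(BJ)/def2-SVP in the gas phase. In the treatment of low modes after Grimme, each vibration's entropy lies between that of a harmonic oscillator and that of a free rotor, closer to the rotor the softer the vibration, while zero-point energy and enthalpy stay harmonic. That treatment yields a barrier that comes to 40.4 kcal/mol above the reactant at its lowest located minimum, in free energy (low modes after Grimme, 1 atm) at ωB97M-V/def2-TZVP//B3LYP-D3(BJ)/def2-SVP in the gas phase. The other standard state gives a barrier that comes to 40.1 kcal/mol above the reactant at its lowest located minimum, in free energy (harmonic, 1 M) at ωB97M-V/def2-TZVP//B3LYP-D3(BJ)/def2-SVP in the gas phase. With the low-mode treatment, that standard state gives a barrier that comes to 40.4 kcal/mol above the reactant at its lowest located minimum, in free energy (low modes after Grimme, 1 M) at ωB97M-V/def2-TZVP//B3LYP-D3(BJ)/def2-SVP in the gas phase.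

The structures stay fixed while the method changes. Level after level on the same structures (the saddle point and the minima on both sides, from B3LYP-D3(BJ)/def2-SVP), the barrier in electronic energy above the reactant at its lowest located minimum in the gas phase reads 40.1 kcal/mol at B3LYP-D3(BJ)/def2-SVP, 38.6 kcal/mol at B3LYP/6-31G(d), 48.4 kcal/mol at M06-2X/def2-TZVP, 44.8 kcal/mol at ωB97X-D/def2-TZVP and 44.0 kcal/mol at ωB97M-V/def2-TZVP. Set against the level of the geometries, from B3LYP-D3(BJ)/def2-SVP to B3LYP/6-31G(d)//B3LYP-D3(BJ)/def2-SVP the barrier, counted from the reactant at its lowest located minimum, falls by 1.5 kcal/mol; both barriers are in electronic energy in the gas phase. In the same comparison, from B3LYP-D3(BJ)/def2-SVP to ωB97X-D/def2-TZVP//B3LYP-D3(BJ)/def2-SVP the barrier, counted from the reactant at its lowest located minimum, rises by 4.7 kcal/mol; both barriers are in electronic energy in the gas phase. The third comparison is this: from B3LYP-D3(BJ)/def2-SVP to M06-2X/def2-TZVP//B3LYP-D3(BJ)/def2-SVP the barrier, counted from the reactant at its lowest located minimum, rises by 8.3 kcal/mol; both barriers are in electronic energy in the gas phase. Continuum media come last: at B3LYP-D3(BJ)/def2-SVP, in electronic energy, a conductor-like polarizable continuum model of acetonitrile in place of the gas phase lowers the barrier, counted from the reactant at its lowest located minimum, by 1.5 kcal/mol. For the second model of that medium, at B3LYP-D3(BJ)/def2-SVP, in electronic energy, the SMD (solvation model based on density) continuum model of acetonitrile in place of the gas phase lowers the barrier, counted from the reactant at its lowest located minimum, by 1.8 kcal/mol. Turning to the other medium, at B3LYP-D3(BJ)/def2-SVP, in electronic energy, a conductor-like polarizable continuum model of toluene in place of the gas phase moves the barrier, counted from the reactant at its lowest located minimum, by 0.7 kcal/mol: the two values count as about the same. With its second model, at B3LYP-D3(BJ)/def2-SVP, in electronic energy, the SMD (solvation model based on density) continuum model of toluene in place of the gas phase moves the barrier, counted from the reactant at its lowest located minimum, by 1.0 kcal/mol: the two values count as about the same.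

The path has a -42.6 kcal/mol reaction energy between the minima at the two ends of the path, in electronic energy at ωB97M-V/def2-TZVP//B3LYP-D3(BJ)/def2-SVP in the gas phase. The path also carries a -47.2 kcal/mol reaction energy between the minima at the two ends of the path, in electronic energy at B3LYP-D3(BJ)/def2-SVP in the gas phase. The two sides show a -39.4 kcal/mol reaction energy between the separate, relaxed molecules of the two sides, in electronic energy at ωB97M-V/def2-TZVP//B3LYP-D3(BJ)/def2-SVP in the gas phase. The blind forecast of -52.0 kcal/mol for the reaction energy in electronic energy between the separate, relaxed molecules of the two sides at ωB97M-V/def2-TZVP//B3LYP-D3(BJ)/def2-SVP in the gas phase came out 12.6 kcal/mol too low.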